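`C[c:4]1[cH:1]o[c:5](O)[c:3]1C`

The question is what becomes of C5-C1, C5-C3, C3-C4 and C4-C1 in `C[c:4]1[cH:1]o[c:5](O)[c:3]1C>>C[C:4]1=[C:3](C)[C@:5]2(O)O[C@@H:1]21`, and what barrier the step carries. The steps classed with this one are steps that start from one molecule, taken from a public data set and computed anew; they share one pattern of bonds with it: a carbon-carbon bond forms, an aromatic carbon-carbon bond becomes a double bond, two aromatic carbon-carbon bonds become single bonds and two aromatic carbon-oxygen bonds become single bonds. In the steps of one class the same bonds change and the same ones share an atom; the members have at most 10 non-hydrogen atoms.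

C5-C1 has to be made, while C5-C3 and C4-C1 drop to single bonds and C3-C4 rises to a double bond. The reactant `C[c:4]1[cH:1]o[c:5](O)[c:3]1C` is a furan, a five-membered ring of one oxygen and four carbons, which runs from the oxygen through C1, C4, C3 and C5 back to the oxygen. C1 bears a hydrogen, C4 and C3 each bear a methyl group, and C5 bears a hydroxyl group. C1 and C5 are the two ring carbons bonded to the oxygen, and they are the ends of the new bond. The product `C[C:4]1=[C:3](C)[C@:5]2(O)O[C@H:1]12` is bicyclic: a new four-membered carbon ring holds C1, C4, C3 and C5, and a new three-membered ring of C1, C5 and the oxygen shares the C5-C1 bond with it. C5 now bears the hydroxyl group, the oxygen, C1 and C3; C1 bears the hydrogen, the oxygen, C4 and C5.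

Gas phase, electronic energies, barriers from the minimum at the reactant end of the path; the geometries come from B3LYP-D3(BJ)/def2-SVP. This step's barrier is 90.9 kcal/mol at B3LYP-D3(BJ)/def2-SVP and 87.7 kcal/mol at ωB97M-V/def2-TZVP: it moves by -3.2 kcal/mol. The 61 steps of its class computed alike show -2.3 kcal/mol in the median for that change, eight of ten between -3.2 kcal/mol and -1.2 kcal/mol: this step lies at the lower edge of that span. For a next step computed alike expect the barrier at ωB97M-V/def2-TZVP within 1.1 kcal/mol of its barrier at B3LYP-D3(BJ)/def2-SVP plus the class's median: in the class itself that held for eight of ten or more of the steps. With nothing added this step's barriers at B3LYP-D3(BJ)/def2-SVP and at ωB97M-V/def2-TZVP lie 3.2 kcal/mol apart; the class's median added gives a sum of 88.6 kcal/mol, 0.9 kcal/mol away: within the allowance. This step is itself among the 61 steps counted.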